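`C/[CH:5]=[CH:4]/[NH:6][CH:7]=O`

A ring of four reacting atoms, C7, N6, C4 and C5, stands at the saddle point of the step `C/[CH:5]=[CH:4]/[NH:6][CH:7]=O>>[H]/[N:6]=[CH:4]\[CH:5](C)[CH:7]=O`. In the reactant the formyl carbon C7 is bonded to N6, N6 is bonded to C4, and C4 is joined by a double bond to C5, which bears the methyl group. In the product C5 carries both the methyl group and the formyl group, and N6 keeps its hydrogen. The C7-C5 bond forms and N6-C7 breaks. N6-C4 rises to a double bond, and C4-C5 drops to a single bond.

The saddle point and the minima on both sides of it were optimised at B3LYP-D3(BJ)/def2-SVP in gas phase. Every other level named below is a single point on those geometries. How high is the barrier to this shift of the formyl group at each of the three levels? How far does the number differ from one level to the next? And what energy separates the two ends of the path at each?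

For the energies, what follows is electronic energy at B3LYP-D3(BJ)/def2-SVP in the gas phase wherever nothing else is named, with each barrier counted from the minimum at the reactant end of the path. Going to the single points, the first shift concerns the dispersion term: at B3LYP-D3(BJ)/def2-SVP, in electronic energy, the D3(BJ) dispersion term moves the barrier, counted from the minimum at the reactant end of the path, by 0.8 kcal/mol, which counts as about the same. For the remaining single point, the calculation finds that set against B3LYP-D3(BJ)/def2-SVP, M06-2X/def2-TZVP//B3LYP-D3(BJ)/def2-SVP lowers the barrier, counted from the minimum at the reactant end of the path, by 2.8 kcal/mol, both in electronic energy in the gas phase.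

Now the barriers themselves. Keeping the structures of the saddle point and of the minima on both sides as B3LYP-D3(BJ)/def2-SVP gave them, the barrier in electronic energy above the minimum at the reactant end of the path in the gas phase is 74.7 kcal/mol at B3LYP-D3(BJ)/def2-SVP, 75.5 kcal/mol at B3LYP/def2-SVP and 71.8 kcal/mol at M06-2X/def2-TZVP.

The two ends of the path remain. The calculation assigns the step a reaction energy of 17.7 kcal/mol in electronic energy between the minima at the two ends of the path at B3LYP-D3(BJ)/def2-SVP in the gas phase. Beside it stands a reaction energy of 18.5 kcal/mol in electronic energy between the minima at the two ends of the path at B3LYP/def2-SVP//B3LYP-D3(BJ)/def2-SVP in the gas phase. The same pair of minima, finally, has a reaction energy of 14.9 kcal/mol in electronic energy between the minima at the two ends of the path at M06-2X/def2-TZVP//B3LYP-D3(BJ)/def2-SVP in the gas phase.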